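`C(OC(=O)[C@H]1[C@H](OC(=N1)c1c([c:6]c(Cl)cc1)OC[CH:7]=[CH2:3])C)C`

How high is the barrier when the aryl carbon C6 bonds to C7 of its own allyl group?

The step as drawn: `C(OC(=O)[C@H]1[C@H](OC(=N1)c1c([c:6]c(Cl)cc1)OC[CH:7]=[CH2:3])C)C>>O1c2[c:6](c(ccc2C2=N[C@@H](C(=O)OCC)[C@H](O2)C)Cl)[C@H:7]([CH2:3])C1`.

The step is a closure of a five-membered ring by an aryl radical onto an allyl group.

Note to self: read the reactant carefully. C6 is the ring carbon with nothing drawn on it beyond its two ring neighbours. One neighbour carries the chlorine, the other carries the ether oxygen. From that oxygen the chain runs through a methylene to C7, and C7 is double-bonded to the terminal C3. Next to the oxygen-bearing carbon, the aryl ring carries a five-membered ring holding nitrogen and oxygen, with an ester group and a methyl group on its two saturated carbons.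

One bond forms: C7-C6. C3-C7 turns into a single bond, and in the product C3 is a methylene end carrying the open valence. The new ring holds five atoms: two aryl carbons, the oxygen, the methylene and one carbon of the allyl chain.

Open questions. How close are C6 and C7 in the transition structure? How much has the double bond stretched there? What does the step cost, and where does it finish?

The computation yields a C7-C6 length of 2.36 Å in the transition state, with C3-C7 of length 1.34 Å in the transition state. For that second bond the flanking structures give C3-C7 of length 1.32 Å at the start of the path and C3-C7 measuring 1.49 Å in the path's last minimum. Closed, the ring has C7-C6 at 1.52 Å at the product end.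

Now the energies. The origin of both energies and geometries is OrbMol v2 (a neural network potential). For what comes next, barriers start from the minimum at the start of the path, as gas-phase free energy (1 atm, 298 K, low modes after Grimme). The calculation gives the closure a barrier that comes to 2.9 kcal/mol. The step finishes with a -35.9 kcal/mol reaction energy between the path's two minima. The path started from a single starting conformer. The potential approximates ωB97M-V with def2-TZVPD.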